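Question: which bonds have to be made and broken between the labelled atoms of the step `C[N+:9](=[CH2:2])[C-:5](C(F)(F)F)[C:7](C1CCCC1)=[O:4]>>C[N:9]1[CH2:2][O:4][C:7](C2CCCC2)=[C:5]1C(F)(F)F`, and what separates its two sides?

The step drawn here, read from left to right, is a ring closure of an acyl azomethine ylide to a 4-oxazoline.

One bond has to be made, C2-O4, and the drawing has no bond that breaks outright. N9-C2 drops to a single bond. C7-O4 drops to a single bond. C5-C7 rises to a double bond.

The left side is one molecule, `[CH2:2]=[N+:9](C)[C-:5]([C:7](=[O:4])C1CCCC1)C(F)(F)F`, with two formal charges: plus on N9 and minus on C5. Its reacting atoms stand in an open chain, in the order C2, N9, C5, C7, O4, and the two ends of that chain, C2 and O4, are the atoms that meet. O4 is the carbonyl oxygen of the acyl group.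

The right side is also one molecule, `CN1COC(C2CCCC2)=C1C(F)(F)F`, and it carries no formal charge. The same five atoms now make up a five-membered ring that holds one nitrogen and one oxygen. No atom enters or leaves between the two sides.

A methyl group stands on N9, a trifluoromethyl group on C5 and a cyclopentyl group on C7. C2 is a methylene end with two hydrogens, and O4 has no substituent of its own.

The class is one in which one molecule becomes another; the geometries, the harmonic frequencies and the energies all come from one level, B3LYP-D3(BJ)/def2-SVP in the gas phase; the two reaction energies told here are taken between the reactant and the product, each at its lowest located minimum, as the product side's energy less the reactant side's; each species counts as an ideal gas at 1 atm, 298.15 K; what is called the entropy term is minus the temperature times the change of entropy: plus where entropy is lost, minus where it is gained.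

This step's reaction energy: -10.6 kcal/mol in electronic energy, -9.6 kcal/mol in free energy; the correction is +1.0 kcal/mol.

Leaving the class aside and counting all 17,607 computed steps in which one molecule becomes another, none larger than 26 non-hydrogen atoms, the corrections centre on a median of +0.1 kcal/mol, with four in five between -1.6 kcal/mol and +3.1 kcal/mol; for a step whose class is not counted, that gives the rule by the count of molecules: the electronic reaction energy as it stands, margin 3.0 kcal/mol.

In this class by itself 55 steps are counted: a median correction of +1.3 kcal/mol, with four in five from +0.8 kcal/mol to +1.8 kcal/mol; the step told here stands inside that range.

Knowing the class sharpens the estimate: add 1.3 kcal/mol to the electronic reaction energy of a further step to reach the one in free energy, margin 0.5 kcal/mol (how far that range reaches from its median: at least four in five of the counted steps stay within that margin); it is the correction's spread that the margin measures: how accurate the reaction energy is at this level is another matter.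

This step by the count of molecules: -10.6 kcal/mol unchanged, against -9.6 kcal/mol from the calculation, a gap of 1.0 kcal/mol, inside the count's margin of 3.0 kcal/mol.

By the class's rule the estimate is -10.6 kcal/mol plus 1.3 kcal/mol, or -9.3 kcal/mol: a gap of 0.3 kcal/mol to the computed -9.6 kcal/mol, inside that rule's margin of 0.5 kcal/mol; on this step the class's rule is the closer of the two. B3LYP-D3(BJ)/def2-SVP puts this step's electronic reaction energy too high: on the same geometries ωB97M-V/def2-TZVP gives -17.7 kcal/mol.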